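In `C[N:6]=[N+:7]=[N-:1]`, a methyl group sits on N6 at one end of the three-nitrogen chain, N7 in the middle carries the formal positive charge, and N1 at the other end stands bare and carries the formal negative charge. In `CC(=O)N[C:2](C)=[CH2:5]`, the two alkene carbons differ as drawn: C2 carries a methyl group and the nitrogen of an acetamido group, whereas C5 is a methylene end with two hydrogens. Each nitrogen end can reach each alkene carbon, and this gives a fork. On either branch a ring closes from the three nitrogens and the two alkene carbons, five atoms in all.

One branch, the substituted carbon at substituted nitrogen path, is `C[N:6]=[N+:7]=[N-:1].CC(=O)N[C:2](C)=[CH2:5]>>CC(=O)N[C@@:2]1(C)[N:6](C)[N:7]=[N:1][CH2:5]1`. On this branch, N6-C2 forms and N1-C5 forms. Its product, `CC(=O)N[C@]1(C)CN=NN1C`, has the methyl-bearing nitrogen bonded directly to the ring carbon that holds the methyl and acetamido groups. The other branch, the substituted carbon at terminal nitrogen path, is `C[N:6]=[N+:7]=[N-:1].CC(=O)N[C:2](C)=[CH2:5]>>CC(=O)N[C@:2]1(C)[N:1]=[N:7][N:6](C)[CH2:5]1`. Here N6-C5 forms and N1-C2 forms. Its product, `CC(=O)N[C@@:2]1(C)[CH2:5][N:6](C)[N:7]=[N:1]1`, has the opposite connection, with N1 on C2 and N6 on C5. On both branches C2-C5 drops to a single bond and N6-N7 drops to a single bond, while N7 stays between the two outer nitrogens.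

The forecaster reasoned that this would be an azide acting as a dipole toward an electron-rich alkene. The forecaster reasoned that the lone pair of the acetamido nitrogen would push electron density onto C5. The forecaster expected the filled orbital of the alkene to be concentrated on C5 and the empty orbital of the azide to have its largest lobe on N1. The best match should then pair N1 with C5 and N6 with C2. The forecaster reasoned that positive charge developing on C2 would be stabilised by the acetamido nitrogen. The opposite pairing was thought to lose that polarization. The forecaster expected that the substituted carbon at substituted nitrogen path would have the lower barrier. What follows is electronic energy at ωB97M-V/def2-TZVP on geometries from B3LYP-D3(BJ)/def2-SVP in the gas phase, with each barrier counted from the complex of the two partners, wherever nothing else is named. The blind forecast that the substituted carbon at substituted nitrogen path would have the lower barrier does not hold: the barrier in electronic energy above the complex of the two partners at ωB97M-V/def2-TZVP//B3LYP-D3(BJ)/def2-SVP in the gas phase on the substituted carbon at substituted nitrogen path, 25.5 kcal/mol, and that on the substituted carbon at terminal nitrogen path, 25.8 kcal/mol, are about the same.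

Each path goes through its own transition state, where the reacting atoms form a ring of five atoms. Bond orders are Wiberg bond orders in the IAO basis and charges are IAO charges, at B3LYP-D3(BJ)/def2-SVP. The two forming bonds are the measure of each path there. N1-C5 at the transition state of the substituted carbon at substituted nitrogen path, 2.07 Å, is shorter than N6-C2, 2.21 Å. On the other path, N6-C5 at the transition state of the substituted carbon at terminal nitrogen path, 2.09 Å, is shorter than N1-C2, 2.22 Å. The transition state is early in both paths.

What remains is the gap between the two barriers. The barrier in electronic energy above the complex of the two partners at ωB97M-V/def2-TZVP//B3LYP-D3(BJ)/def2-SVP in the gas phase of the substituted carbon at terminal nitrogen path and that of the substituted carbon at substituted nitrogen path lie 0.3 kcal/mol apart, which counts as about the same. The substituted carbon at substituted nitrogen path and the substituted carbon at terminal nitrogen path lie too close to name a winner.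

The charges set the two transition states side by side, atom by atom. At the methyl-bearing nitrogen, the charge on N6 at the transition state of the substituted carbon at terminal nitrogen path, -0.18 e, is more positive than that at the transition state of the substituted carbon at substituted nitrogen path, -0.23 e. The carbon with the acetamido group has 0.16 e on C2 at the transition state of the substituted carbon at substituted nitrogen path and 0.09 e on C2 at the transition state of the substituted carbon at terminal nitrogen path. The methylene carbon has -0.32 e on C5 at the transition state of the substituted carbon at substituted nitrogen path and -0.28 e on C5 at the transition state of the substituted carbon at terminal nitrogen path. The bare nitrogen end has -0.19 e on N1 at the transition state of the substituted carbon at substituted nitrogen path and -0.21 e on N1 at the transition state of the substituted carbon at terminal nitrogen path.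

Beyond the transition states lie the two ring products. The reaction energy in electronic energy between the minima at the two ends of the path at ωB97M-V/def2-TZVP//B3LYP-D3(BJ)/def2-SVP in the gas phase on the substituted carbon at terminal nitrogen path, -26.4 kcal/mol, is lower than that on the substituted carbon at substituted nitrogen path, -25.1 kcal/mol. A second pair of barriers stands beside the first: a barrier of 21.8 kcal/mol in electronic energy above the complex of the two partners at B3LYP-D3(BJ)/def2-SVP in the gas phase on the substituted carbon at substituted nitrogen path, and a barrier of 22.6 kcal/mol in electronic energy above the complex of the two partners at B3LYP-D3(BJ)/def2-SVP in the gas phase on the substituted carbon at terminal nitrogen path.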